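`C[C:2](C)(c1cccc(C(F)(F)F)c1)[C:9](=[O:3])[N-:8][Br:4]`

Start with what hangs on the reacting atoms. C2 carries four carbons and no hydrogen: two methyl groups, one carbon of an aromatic ring, and the carbonyl carbon C9. The ring bears a trifluoromethyl group in the meta position. C9 holds the oxygen O3 and the nitrogen N8, and N8 carries the formal negative charge and the bromine Br4. The step as drawn is `C[C:2](C)(c1cccc(C(F)(F)F)c1)[C:9](=[O:3])[N-:8][Br:4]>>C[C:2](C)(c1cccc(C(F)(F)F)c1)[N:8]=[C:9]=[O:3].[Br-:4]`.

The step drawn here, read from left to right, is a Hofmann rearrangement of an N-haloamide anion to an isocyanate and a halide ion.

Reading across the arrow, C2-N8 forms, C2-C9 breaks and N8-Br4 breaks, while C9-N8 rises to a double bond. On the right, C2 is bonded to N8, N8 to C9 and C9 to O3, in one open chain, and the bromine stands alone as an ion with the negative charge.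

A chemist planning around this step wants one figure for the barrier. But which figure is that? How far does it move with the kind of energy quoted, with the level of theory, and with the surroundings?

First, the ground rules: unless something else is named, barriers are counted from the minimum at the reactant end of the path and given in electronic energy, in a conductor-like polarizable continuum model of water, at ωB97M-V/def2-TZVP//B3LYP-D3(BJ)/ma-def2-SVP (with p functions on hydrogen); the geometries were optimised in that medium too. On that footing the saddle point carries a 20.8 kcal/mol barrier in electronic energy above the minimum at the reactant end of the path at ωB97M-V/def2-TZVP//B3LYP-D3(BJ)/ma-def2-SVP (with p functions on hydrogen) in a conductor-like polarizable continuum model of water.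

Now take the kinds of energy in turn. Zero-point energy comes first, and with it the step has a 19.1 kcal/mol barrier in electronic energy with zero-point energy above the minimum at the reactant end of the path at ωB97M-V/def2-TZVP//B3LYP-D3(BJ)/ma-def2-SVP (with p functions on hydrogen) in a conductor-like polarizable continuum model of water.

The enthalpy of activation is the heat that has to go in, at constant pressure, to bring the reactant to the saddle point. On that scale the step has a 19.4 kcal/mol barrier in enthalpy above the minimum at the reactant end of the path at ωB97M-V/def2-TZVP//B3LYP-D3(BJ)/ma-def2-SVP (with p functions on hydrogen) in a conductor-like polarizable continuum model of water.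

Free energy is the figure a synthetic chemist reaches for, and the harmonic treatment yields a 17.0 kcal/mol barrier in free energy (harmonic, 1 atm) above the minimum at the reactant end of the path at ωB97M-V/def2-TZVP//B3LYP-D3(BJ)/ma-def2-SVP (with p functions on hydrogen) in a conductor-like polarizable continuum model of water. Switching the standard state gives a 17.0 kcal/mol barrier in free energy (harmonic, 1 M) above the minimum at the reactant end of the path at ωB97M-V/def2-TZVP//B3LYP-D3(BJ)/ma-def2-SVP (with p functions on hydrogen) in a conductor-like polarizable continuum model of water.

Handling the low modes separately brings a 17.9 kcal/mol barrier in free energy (low modes after Grimme, 1 atm) above the minimum at the reactant end of the path at ωB97M-V/def2-TZVP//B3LYP-D3(BJ)/ma-def2-SVP (with p functions on hydrogen) in a conductor-like polarizable continuum model of water. Its partner at the other standard state is a 17.9 kcal/mol barrier in free energy (low modes after Grimme, 1 M) above the minimum at the reactant end of the path at ωB97M-V/def2-TZVP//B3LYP-D3(BJ)/ma-def2-SVP (with p functions on hydrogen) in a conductor-like polarizable continuum model of water.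

Next comes the level of theory, with the structures left untouched. With the saddle point and the minima on both sides kept as optimised at B3LYP-D3(BJ)/ma-def2-SVP (with p functions on hydrogen), the barrier in electronic energy above the minimum at the reactant end of the path in a conductor-like polarizable continuum model of water comes to 14.7 kcal/mol at B3LYP-D3(BJ)/ma-def2-SVP (with p functions on hydrogen), 13.2 kcal/mol at B3LYP-D3(BJ)/def2-TZVP, 19.9 kcal/mol at M06-2X/def2-TZVP, 17.5 kcal/mol at PBE0-D3(BJ)/def2-TZVP and 20.8 kcal/mol at ωB97M-V/def2-TZVP.

Then the surroundings, taken one medium at a time. The barrier, counted from the minimum at the reactant end of the path, falls by 3.0 kcal/mol on the way from the gas phase into a conductor-like polarizable continuum model of dichloromethane, at B3LYP-D3(BJ)/ma-def2-SVP (with p functions on hydrogen), both on the geometries optimised in a conductor-like polarizable continuum model of water, in electronic energy. The barrier, counted from the minimum at the reactant end of the path, falls by 3.6 kcal/mol on the way from the gas phase into a conductor-like polarizable continuum model of acetonitrile, at B3LYP-D3(BJ)/ma-def2-SVP (with p functions on hydrogen), both on the geometries optimised in a conductor-like polarizable continuum model of water, in electronic energy. The barrier, counted from the minimum at the reactant end of the path, falls by 3.7 kcal/mol on the way from the gas phase into a conductor-like polarizable continuum model of water, at B3LYP-D3(BJ)/ma-def2-SVP (with p functions on hydrogen), both on the geometries optimised in a conductor-like polarizable continuum model of water, in electronic energy.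

Where does the step lead once the bromide has gone? The path shows a -46.1 kcal/mol reaction energy in electronic energy between the minima at the two ends of the path at B3LYP-D3(BJ)/ma-def2-SVP (with p functions on hydrogen) in a conductor-like polarizable continuum model of water. The step ends with a -43.3 kcal/mol reaction energy in electronic energy between the minima at the two ends of the path at ωB97M-V/def2-TZVP//B3LYP-D3(BJ)/ma-def2-SVP (with p functions on hydrogen) in a conductor-like polarizable continuum model of water.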